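What sits at the reacting atoms of `C[S@:6](=[O:9])[CH2:8][CH2:4]C(F)(F)C(F)(F)F`? S6 carries a methyl group, O9 by a double bond, and the methylene carbon C8. C8 is joined to C4, a second methylene carbon as drawn, with H4 as one of its two hydrogens and a pentafluoroethyl group as its remaining substituent.

What does the drawing make of this molecule? The whole step reads `C[S@:6](=[O:9])[CH2:8][CH2:4]C(F)(F)C(F)(F)F>>C[S:6][OH:9].FC(F)(F)C(F)(F)[CH:4]=[CH2:8]`.

The step drawn here, read from left to right, is a sulfoxide syn elimination.

What stands on the product side? Two molecules. `C[S:6][OH:9]` is the sulfur product: S6 carries the methyl group and is singly bonded to O9, and O9 carries the former H4. `FC(F)(F)C(F)(F)[CH:4]=[CH2:8]` is a terminal alkene whose C4 carries the pentafluoroethyl group and one hydrogen, while C8 is its methylene end.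

Which bonds change? H4 passes from C4 to O9: the H4-C4 bond breaks and the new H4-O9 bond forms. The C8-S6 bond breaks, which parts the two molecules. The C4-C8 bond rises to a double bond.

Each reaction energy is taken between the separate, relaxed molecules of the two sides; both levels are run on one set of geometries, from B3LYP-D3(BJ)/def2-SVP; electronic energies in the gas phase are used throughout.

For this step the calculation gives a reaction energy of 9.1 kcal/mol at B3LYP/def2-SVP and of 14.8 kcal/mol at B3LYP-D3(BJ)/def2-SVP, a shift of +5.7 kcal/mol.

In this class, with 87 steps counted, the shift has its median at +7.5 kcal/mol; +6.2 kcal/mol to +11.4 kcal/mol holds eight of ten; among those counted, this step lies under that span.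

On a further step of the class, add 7.5 kcal/mol to its reaction energy at B3LYP/def2-SVP to estimate the one at B3LYP-D3(BJ)/def2-SVP, usually to within 3.9 kcal/mol, as far as that span reaches from the median; it is the shift's spread that the margin measures: how near either level comes to the true value is another matter.

For this step the rule yields 9.1 kcal/mol plus 7.5 kcal/mol, that is 16.6 kcal/mol, where B3LYP-D3(BJ)/def2-SVP gives 14.8 kcal/mol; the two values lie 1.8 kcal/mol apart, inside the margin; since the margin is the span's longer side, a step beyond the end nearer the median can still lie inside it.

How often such an estimate holds was counted on some computed cases of the class; for further cases it may hold less often.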